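A pyridine ring and a thiadiazole ring stand at the ends of an amide link in `[NH:1]([c:3]1sc(-c2ccc3c(OCCO3)c2)nn1)[C:4](=[O:5])c1cccc[n:2]1`, case A. C4 carries O5 and is bonded to the pyridine carbon beside N2, while N1 carries H1 and is bonded to C3 of the thiadiazole; the far carbon of that thiadiazole bears a benzene ring fused to a dioxane ring. A thiazole ring and an indole ring occupy the ends of the same link in `[nH]1c2cccc(Cl)c2cc1[C:11]([NH:7][c:8]1scc(C(C)C)n1)=[O:9]`, case B. Here C11 carries O9 and is bonded to the indole carbon beside the ring nitrogen, and N7 carries H7 and is bonded to C8 of the thiazole, which bears an isopropyl group on the carbon beside its ring nitrogen; the benzene part of the indole bears a chlorine atom. The step, each time, is a rotation around the carbon-nitrogen bond of an N-aryl amide. The axis runs from the carbonyl carbon to the amide nitrogen: C4-N1 in case A, C11-N7 in case B. Both drawings share the same core at that axis: a carbonyl carbon, an amide nitrogen with its hydrogen, and on that nitrogen a ring carbon flanked by sulfur and a ring nitrogen. They part on the carbonyl side, where the atom beside the ring carbon attached to C4 is a bare ring nitrogen, N2, whereas the matching indole nitrogen in case B carries a hydrogen of its own. OrbMol v2 (a neural network potential) provided the energies and structures. C3 and H1 of case A trade places: C3 is on the side of O5 in the first minimum, H1 in the second minimum. At the transition state C4-N1 of case A comes to 1.44 Å; it is 1.36 Å in the first minimum and 1.37 Å in the second minimum. OrbMol v2 was fitted to ωB97M-V in def2-TZVPD. The contact to follow on the carbonyl side is the one between H1 and N2. At the saddle point H1···N2 of case A comes to 2.8 Å; it is 2.2 Å in the first minimum and 3.8 Å in the second minimum. Gas-phase electronic energy is meant, counted from the first minimum. The rotation demands a climb of 21.7 kcal/mol to the saddle point for case A. A single starting conformer stands behind each barrier. The end of case A lies 11.4 kcal/mol above the start. The second molecule passes through the same sequence of points, with the indole attached at C11 and the thiazole attached at N7. The side of O9 of case B is held by C8 in the first minimum and by H7 in the second minimum. At the transition state C11-N7 of case B comes to 1.44 Å; it is 1.36 Å in the first minimum and 1.37 Å in the second minimum. The group joined through C8-N7 of case B turns as well. Each molecule has a single computed transition state here, and others may exist. The step in the second molecule passes through a saddle point 16.2 kcal/mol above the start for case B, and the end of case B lies 5.9 kcal/mol above the start. Case A has the higher barrier, 5.5 kcal/mol above that of case B. The pyridine and thiadiazole of the one stand against the indole and thiazole of the other. These are different molecules, so a gap in barrier need not come from the axis alone.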